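`O=[S:2]1(=O)[CH2:1][CH:8]=[CH:6][CH:3]=[C:7](C(F)F)[CH2:5]1`

The bonds that have to be broken are C1-S2 and C5-S2, in the reaction `O=[S:2]1(=O)[CH2:1][CH:8]=[CH:6][CH:3]=[C:7](C(F)F)[CH2:5]1>>O=[S:2]=O.FC(F)[C:7](/[CH:3]=[CH:6]\[CH:8]=[CH2:1])=[CH2:5]`. As drawn, from left to right, this step is a cheletropic loss of sulfur dioxide from a 2,7-dihydrothiepine 1,1-dioxide to a hexa-1,3,5-triene whose middle double bond is cis along the chain. No bond forms between atoms that are unbonded in the reactant. The reactant is a seven-membered ring in which S2 bears two oxygens and is bonded to C1 and C5, both methylene carbons with two hydrogens each. The other ring neighbour of C1 is C8, a carbon with one hydrogen. The other ring neighbour of C5 is C7, which bears the difluoromethyl group and no hydrogen. The remaining ring carbons, C6 and C3, bear one hydrogen each. C8-C6 and C3-C7, drawn double in the ring, each drops to a single bond. C1-C8, C6-C3 and C7-C5, drawn single in the ring, each rises to a double bond. The six carbons form an open chain with C1 and C5 as its methylene ends, and S2 leaves as sulfur dioxide. Barriers are heights above the reactant at its lowest located minimum; one level serves throughout, B3LYP-D3(BJ)/def2-SVP, and the energies are electronic; no structure was relaxed in a solvent model: each such model acts on the gas-phase geometries as they are. This step's barrier is 22.2 kcal/mol in the gas phase and 22.3 kcal/mol in a conductor-like polarizable continuum model of toluene; that makes a shift of +0.1 kcal/mol. Among the steps counted for the class, 137 in all, the shifts centre on a median of +0.6 kcal/mol, with eight of ten inside +0.1 kcal/mol to +0.8 kcal/mol; this step is one of the counted; it lies at the lower edge of that span. Turning to a further step of this class, to get the barrier in the conductor-like model of toluene, add 0.6 kcal/mol to the one in the gas phase, plus or minus 0.5 kcal/mol, the farthest that the span runs from its median; the margin tells how well the one medium's barrier can stand in for the other's, nothing on the continuum model's accuracy; more than half of the median shift is margin here (0.5 kcal/mol of 0.6 kcal/mol): the direction carries to a further step, the size much less so. On the present step 22.2 kcal/mol plus 0.6 kcal/mol comes out at 22.8 kcal/mol; the calculation in the conductor-like model of toluene gives 22.3 kcal/mol, so that 0.5 kcal/mol lies between the two, inside the margin; the barrier in the gas phase, left as it is, lies 0.1 kcal/mol from the value computed in the conductor-like model of toluene: nearer than the rule's estimate. This step's gas-phase barrier is better taken from ωB97M-V/def2-TZVP, which on the same geometries gives 38.5 kcal/mol.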